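Student: Which bonds change in `CCC[C@H]1C[C@H:5]2[CH:1]=[N:9][C@:4]1(C)[N:8]=[N:2]2>>CCC[C@H]1C[CH:5]=[CH:1][N:9]=[C:4]1C.[N:2]#[N:8]`, and what barrier does the calculation give for that step?

Tutor: Two bonds have to break, C4-N8 and N2-C5, and none is drawn as forming. As drawn, from left to right, this step is a retro-Diels-Alder loss of dinitrogen from the bicyclic adduct of an azine and an alkene. Start with the adduct, `CCC[C@H]1C[C@H:5]2[CH:1]=[N:9][C@:4]1(C)[N:8]=[N:2]2`. Its bridgeheads are C4 and C5, and three bridges of two atoms each join them. One bridge is N8 and N2, linked by a double bond. Another is N9 and C1, also linked by a double bond, with N9 on C4 and C1 on C5. The third is a pair of carbons: a methylene carbon on C5, and a ring carbon on C4 that bears a propyl group. C4 also carries a methyl group, and C5 a hydrogen. N8 and N2 leave bonded to each other alone, as `[N:2]#[N:8]`, and N8-N2 rises to a triple bond. What remains is `CCC[C@H]1C[CH:5]=[CH:1][N:9]=[C:4]1C`, a six-membered ring in which C4-N9 and C5-C1 are the new double bonds and C1-N9 drops to a single bond. Geometries from B3LYP-D3(BJ)/def2-SVP; on them electronic energies in the gas phase, barriers from the reactant at its lowest located minimum. Between B3LYP/def2-SVP and B3LYP-D3(BJ)/def2-SVP this step's barrier moves by -0.7 kcal/mol: from 7.6 kcal/mol to 6.9 kcal/mol. For that change the class's median is +0.3 kcal/mol over 376 steps computed alike; eight of ten lie between +0.1 kcal/mol and +0.6 kcal/mol; this step lies under the lower end of that span. A small median move, +0.3 kcal/mol: the allowance is what to mind; for a next step computed alike expect the barrier at B3LYP-D3(BJ)/def2-SVP within 0.3 kcal/mol of its barrier at B3LYP/def2-SVP plus the class's median: eight of ten or more of the counted steps lay inside. With nothing added this step's barriers at B3LYP/def2-SVP and at B3LYP-D3(BJ)/def2-SVP lie 0.7 kcal/mol apart; with the median added the sum reads 7.9 kcal/mol and misses by 1.0 kcal/mol: outside the allowance; on this step the median added makes the miss larger, not smaller. This step belongs to the 376 steps counted.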